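The forecaster had only the drawn structures, the list of bonds that change, the method and the question. It had no geometry of the saddle point and no energy. The drawings show this much: partner A is `C=C[N:7]=[N+:2]=[N-:8]`, which bears N2, N7 and N8, and partner B is `[CH2:9]=[C:5](C)CC`, which bears C5 and C9. The whole step is `C=C[N:7]=[N+:2]=[N-:8].CC[C:5](C)=[CH2:9]>>C=C[N:7]1[N:2]=[N:8][CH2:9][C@:5]1(C)CC`. N7 carries a vinyl group, C5 carries a methyl and an ethyl group, and C9 is a plain methylene end. N7-C5 forms and N8-C9 forms, so a ring of five atoms closes in the product `C=CN1N=NC[C@]1(C)CC`.

The forecaster reasoned that the occupied orbital of the alkene should weigh more on the methylene carbon. It thought that the terminal nitrogen would be the end of the azide that takes up density most readily. The contact between those two atoms was therefore expected to be the tighter one. The forecaster argued that the two alkyl groups would get in the way of the inner nitrogen, so the bond to the substituted carbon should still be long at the saddle point. On the energy, the forecaster reasoned that the alkyl groups would help somewhat by pushing up the occupied orbital of the alkene. It thought that bending the azide would cost something, and that losing the conjugation with the vinyl group would add to that cost. The forecaster judged that azides add to plain alkenes without hurry, so the barrier should come out middling. It reasoned that both new bonds would still be some way from their final lengths while the azide would already be bent, and it concluded that the saddle point should be central.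

Now to the optimised saddle point, starting with the geometry of the ring that is closing. At the substituted carbon the structure has N7-C5 measuring 2.23 Å at the transition state. The forecast of 2.40 Å for N7-C5 was 0.17 Å too long. At the methylene end it shows N8-C9 measuring 2.10 Å. For this second contact, the forecast of 2.10 Å for N8-C9 was exactly right, which counts as a hit.

The distances say where the atoms are; how much bonding is there is a separate question, and a convention is needed for it: bond orders are Wiberg bond orders in the IAO basis and charges are IAO charges, at B3LYP-D3(BJ)/def2-SVP. By that count, N7-C5 has covered 29% of the way to its product bond order at the transition state, and N8-C9 has covered 39% of the way to its product bond order. As to where on the path the saddle point lies, the blind forecast that the transition state would be central does not hold: this is an early transition state.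

What remains is the height of the climb. The convention for the energies comes with it: the level is ωB97M-V/def2-TZVP//B3LYP-D3(BJ)/def2-SVP in the gas phase and the energies are given in electronic energy, unless something else is named; a barrier is counted from the complex of the two partners. The calculation arrives at a barrier in electronic energy above the complex of the two partners at ωB97M-V/def2-TZVP//B3LYP-D3(BJ)/def2-SVP in the gas phase that comes to 24.6 kcal/mol. The blind forecast of 20.0 kcal/mol for the barrier in electronic energy above the complex of the two partners at ωB97M-V/def2-TZVP//B3LYP-D3(BJ)/def2-SVP in the gas phase was 4.6 kcal/mol too low.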